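`C/[N:1]=[CH:8]/[CH:4]=[CH:9]\[O:3][C:5](=O)c1cc(F)cc(F)c1`

A methyl group sits on N1 and an acyl group on O3 in the step `C/[N:1]=[CH:8]/[CH:4]=[CH:9]\[O:3][C:5](=O)c1cc(F)cc(F)c1>>C[N:1](/[CH:8]=[CH:4]\[CH:9]=[O:3])[C:5](=O)c1cc(F)cc(F)c1`. The step drawn here, read from left to right, is a 1,5-shift of an acyl group from oxygen to nitrogen. The reactant is an open chain with an imine at one end and an enol ester at the other. N1 is joined by a double bond to C8, and C8 carries one hydrogen and a single bond to C4. C4, also with one hydrogen, is joined by a double bond to C9, and C9 carries one hydrogen and a single bond to O3. O3 is bonded to C5, the carbonyl carbon of the acyl group. C5 also bears a six-membered aromatic ring with two fluorine atoms, each meta to the ring carbon bonded to C5. As drawn, C8 and O3 stand cis across the C4-C9 double bond, and the methyl group and C4 stand trans across the N1-C8 double bond. Between the drawn structures, one bond forms and one breaks: N1-C5 forms and O3-C5 breaks. Along the chain, C8-C4 rises to a double bond and C9-O3 rises to a double bond, while N1-C8 drops to a single bond and C4-C9 drops to a single bond. No hydrogen changes its place. New in the product `C[N:1](/[CH:8]=[CH:4]\[CH:9]=[O:3])[C:5](=O)c1cc(F)cc(F)c1` are the amide bond N1-C5 and the aldehyde group at C9. N1 now bears the methyl group, C5 and C8, and N1 and C9 stand cis across the new C8-C4 double bond. Electronic energies in the gas phase, barriers from the reactant at its lowest located minimum; both levels on geometries from B3LYP-D3(BJ)/def2-SVP. 16.3 kcal/mol at B3LYP/def2-SVP, 11.7 kcal/mol at B3LYP-D3(BJ)/def2-SVP: this step's barrier moves by -4.6 kcal/mol between the two. Among the 96 steps of its class computed alike the median move is -2.5 kcal/mol; between -4.8 kcal/mol and -0.6 kcal/mol lie eight of ten: this step lies inside that span. In eight of ten or more of these steps the class's median, added to the barrier at B3LYP/def2-SVP, gave the barrier at B3LYP-D3(BJ)/def2-SVP to within 2.3 kcal/mol: on a next step of the class computed alike allow for that much. This step's own sum, 13.8 kcal/mol, misses its barrier at B3LYP-D3(BJ)/def2-SVP by 2.1 kcal/mol: within the allowance; without the median added the miss is 4.6 kcal/mol; this step is itself among the 96 steps counted.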